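Notes for later, on a nitrile oxide meeting an alkene with two ways to line up. Start with the drawings. In `Cl[C:2]#[N+:4][O-:6]` chlorine sits on C2, C2 is triple-bonded to N4, and N4 carries O6, with a positive formal charge on N4 and a negative one on O6. Nothing sits on O6 beyond N4. The other partner is `COC(=O)[C:8](CO)=[CH2:7]`, where C7 is a bare methylene end carrying two hydrogens. C8 has no hydrogen: it carries the ester group and the hydroxymethyl group. Those two groups are the whole difference between the alkene's ends.

The fork comes from the ends of each partner. C2 and O6 are the outer atoms of the three-atom unit, and C7 and C8 are the two alkene carbons, which leaves two pairings. On the substituted carbon at carbon path, C2-C8 and O6-C7 form: `Cl[C:2]#[N+:4][O-:6].COC(=O)[C:8](CO)=[CH2:7]>>COC(=O)[C@@:8]1(CO)[C:2](Cl)=[N:4][O:6][CH2:7]1`. On the substituted carbon at oxygen path, C2-C7 and O6-C8 form: `Cl[C:2]#[N+:4][O-:6].COC(=O)[C:8](CO)=[CH2:7]>>COC(=O)[C@:8]1(CO)[O:6][N:4]=[C:2](Cl)[CH2:7]1`. Either way two bonds form, and the product holds a five-membered ring of C2, N4, O6, C7 and C8. In both, C7-C8 drops to a single bond and C2-N4 drops to a double bond. The products differ in what stands on C8: C2 with its chlorine in `COC(=O)[C@:8]1(CO)[CH2:7][O:6][N:4]=[C:2]1Cl`, and O6 in `COC(=O)[C@@]1(CO)CC(Cl)=NO1`.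

From the structures alone, one would expect the pairing to matter. The forecaster reasoned that the chlorine on C2 would press against the ester group and the hydroxymethyl group on C8 if C2-C8 formed. The forecaster thought that O6 beside C8, with C2 beside the bare C7, would be the more comfortable arrangement. The forecaster assumed that the nitrile oxide would donate into the alkene, with its largest coefficient on C2 (a mistake, since a nitrile oxide's largest donating coefficient is on the oxygen) and the largest receiving coefficient on C7. From that mistaken premise, the forecaster reasoned that forming C2-C7 would gain the most stabilization. The forecaster expected that the substituted carbon at oxygen path would have the lower barrier.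

The level is ωB97M-V/def2-TZVP//B3LYP-D3(BJ)/def2-SVP in the gas phase and the energies are given in electronic energy, unless something else is named; a barrier is counted from the separated molecules. On the two barriers, the blind forecast that the substituted carbon at oxygen path would have the lower barrier does not hold: the barrier in electronic energy above the separated molecules at ωB97M-V/def2-TZVP//B3LYP-D3(BJ)/def2-SVP in the gas phase on the substituted carbon at oxygen path, 6.3 kcal/mol, and that on the substituted carbon at carbon path, 7.1 kcal/mol, are about the same.

Now the saddle points. Each has its reacting atoms in a ring of five, and in each the ester carbonyl group is s-trans to the reacting C7-C8 double bond. For what comes next, the bond orders are of Wiberg's kind, in the IAO basis, at B3LYP-D3(BJ)/def2-SVP.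

Take the substituted carbon at carbon path to begin with. Its saddle point shows lengths of 2.33 Å for C2-C8 and 2.20 Å for O6-C7 at the transition state of the substituted carbon at carbon path. For the new bonds, C2-C8 has made 23% of its change in bond order, and O6-C7 has made 27% of its change in bond order. O6-C7 and C2-C8 are about equally far along at the transition state of the substituted carbon at carbon path.

The substituted carbon at oxygen path asks the same questions with the partners swapped: C2 now meets C7, and O6 meets C8. The optimised structure has lengths of 2.25 Å for C2-C7 and 2.51 Å for O6-C8 at the transition state of the substituted carbon at oxygen path. Reading the new bonds the same way, C2-C7 has made 25% of its change in bond order, and O6-C8 has made 15% of its change in bond order.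

Back to the barriers, set side by side. The barrier in electronic energy above the separated molecules at ωB97M-V/def2-TZVP//B3LYP-D3(BJ)/def2-SVP in the gas phase of the substituted carbon at carbon path and that of the substituted carbon at oxygen path lie 0.8 kcal/mol apart, which counts as about the same. The substituted carbon at oxygen path and the substituted carbon at carbon path lie too close to name a winner.

Next question: where does each saddle point stand along its own path? The transition state is early in both paths.

The two products are different rings, and each path has its own reaction energy. For the two ends of the whole reaction, the reaction energy in electronic energy between the separate, relaxed molecules of the two sides at ωB97M-V/def2-TZVP//B3LYP-D3(BJ)/def2-SVP in the gas phase on the substituted carbon at oxygen path, -60.8 kcal/mol, is lower than that on the substituted carbon at carbon path, -56.8 kcal/mol.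

One last check worth keeping in these notes is the pair of barriers from the method used for the geometries. As a second look, the barrier in electronic energy above the separated molecules at B3LYP-D3(BJ)/def2-SVP in the gas phase on the substituted carbon at oxygen path, 1.0 kcal/mol, and that on the substituted carbon at carbon path, 1.4 kcal/mol, are about the same.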